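How high a barrier stands between this ring radical and the acrylonitrile? Let us put the reaction on the board: `[C@@H]1(c2ccccc2)N([CH:6][C@@H](C(C)(C)C)[C@@H]1C(=O)c1c(Cl)ccc(c1)Cl)C(=O)C1CCCCC1.N#C[CH:2]=[CH2:9]>>c1cc([C@H]2[C@@H](C(c3c(Cl)ccc(Cl)c3)=O)[C@@H]([C@@H:6]([CH2:9][CH:2]C#N)N2C(=O)C2CCCCC2)C(C)(C)C)ccc1`.

As drawn, the step is an attack of a carbon radical on an alkene with an acceptor group.

The substrate holds a five-membered ring with one nitrogen. We look at the radical carbon, C6: it is bonded to that nitrogen, which carries a cyclohexylcarbonyl group, and to the ring carbon bearing the tert-butyl group. On the other partner, C9 is the terminal methylene carbon, and its neighbour C2 bears the cyano group. We count one bond that forms, C6-C9, and none that breaks. C9-C2 becomes single, and in the product C2 is the radical carbon, next to the cyano group.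

That leaves us with two questions on the board. How far apart are C6 and C9 at the saddle point, and how long is C9-C2 there? For the alkene bond, the computation shows C9-C2 measuring 1.33 Å at the path's start. Our two bonds then come out as C6-C9 measuring 2.22 Å at the saddle point and C9-C2 measuring 1.37 Å in the transition structure. On the other side of the arrow, we have C6-C9 measuring 1.55 Å in the path's last minimum and C9-C2 measuring 1.49 Å at the path's end.

Now we turn to the energy: counting starts at the complex of both partners, in gas-phase free energy (low modes treated after Grimme, at 298 K and 1 atm). The source of both energies and geometries is OrbMol v2, a neural network potential. So, back to our opening question: how high is it? This step has a 9.9 kcal/mol barrier. And where does the step stand once the new bond is made? The calculation returns a -13.4 kcal/mol reaction energy between the two end minima. A single arrangement and conformer of the partners was followed, and a lower one is not ruled out. The potential mimics ωB97M-V in def2-TZVPD.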